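A forecaster working blind had the drawn structures and the list of changing bonds in front of it, and every computed number was hidden from it. The step as drawn is `C/[N+:8]([CH2-:6])=[CH:2]\C.C/[CH:7]=[CH:4]/CC#N>>C[N:8]1[CH2:6][C@@H:4](CC#N)[C@H:7](C)[C@H:2]1C`. The step drawn here, read from left to right, is a 1,3-dipolar cycloaddition of an azomethine ylide to an alkene. Partner A is `[CH2-:6]/[N+:8](C)=[CH:2]/C`, which bears C2, C6 and N8, and partner B is `C/[CH:7]=[CH:4]/CC#N`, which bears C4 and C7.

Anyone can read the following off the drawing. In partner A, N8 carries a formal positive charge and a methyl group. It is double-bonded to C2, which bears a methyl group, and single-bonded to C6, a methylene carbon with a formal negative charge. In partner B, C7 and C4 share a double bond; C7 bears a methyl group and C4 bears a methylene group that leads on to the cyano group. Two bonds form, C2-C7 and C6-C4. C2-N8 drops to a single bond, and C7-C4 drops to a single bond. The product has a five-membered ring with one nitrogen in it.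

The forecaster reasoned that an ylide with no conjugating group on its termini should be strongly electron-rich. Such a dipole should add readily even to an alkene that has no activating substituent. The forecaster judged the alkene only slightly polarized by the cyano group one methylene away from C4. The bare methylene end C6 was thought to be the more nucleophilic end of the dipole, and C4 was thought, probably mistakenly, to be the slightly more electron-poor alkene carbon, which is more likely C7. On the forecaster's premise, the bond C6-C4 should be the more advanced of the two. The forecaster expected the bond between the two methyl-bearing carbons C2 and C7 to lag and to stay longer at the transition state. The forecaster argued that two strong sigma bonds gained at the expense of weaker pi bonds would make the step strongly exothermic. The dipole was also thought to be high in energy. From that the forecaster inferred an early transition state with both forming bonds still long. The forecaster concluded with a figure for the electronic barrier.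

How long are the two new bonds at the saddle point? The optimised structure has a C2-C7 distance of 2.49 Å at the transition state. The forecast of 2.38 Å for C2-C7 came out 0.11 Å too short, which counts as a hit. The other new bond has a C6-C4 distance of 2.52 Å. The forecast of 2.20 Å for C6-C4 came out 0.32 Å too short. Set side by side, C2-C7 at the transition state, 2.49 Å, and C6-C4, 2.52 Å, are about the same. The finished ring carries a C2-C7 distance of 1.55 Å at the product end of the path and a C6-C4 distance of 1.56 Å.

Distances are one measure of progress, and electrons give another. By bond order is meant the Wiberg bond order in the IAO basis, by charge the IAO charge, at B3LYP-D3(BJ)/def2-SVP. The two forming bonds show a bond order of 0.23 for C2-C7 at the transition state and a bond order of 0.24 for C6-C4. The bonds that the partners bring along show a bond order of 1.35 for C2-N8, a bond order of 1.31 for C6-N8 and a bond order of 1.66 for C7-C4. How far have the new bonds come? C2-C7 stands at 21% of its change in bond order, and C6-C4 stands at 22% of its change in bond order. On average the two forming bonds stand at 22% of their change in bond order. C6-C4 and C2-C7 are about equally far along at the transition state, with a synchronicity of 0.99 at the transition state. The blind forecast that the transition state would be early holds: this is an early transition state.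

Which way does charge pass between the partners? The frontier orbitals of the separate molecules come first: the calculation places the HOMO of partner A at -3.9 eV at B3LYP-D3(BJ)/def2-SVP and the LUMO of partner B at 0.1 eV at B3LYP-D3(BJ)/def2-SVP. The gap from the HOMO of partner A to the LUMO of partner B at B3LYP-D3(BJ)/def2-SVP, 4.0 eV, is smaller than the gap from the HOMO of partner B to the LUMO of partner A at B3LYP-D3(BJ)/def2-SVP, 7.4 eV. At the saddle point, partner A has given up 0.14 e of charge at the transition state, and partner B has taken up 0.14 e of charge at the transition state.

The energies come next. Unless something else is named, an energy here is an electronic energy at ωB97M-V/def2-TZVP on geometries from B3LYP-D3(BJ)/def2-SVP in the gas phase and a barrier is counted from the separated molecules. Bending each partner into its saddle-point shape has a price, and the electronic distortion energy of partner A at B3LYP-D3(BJ)/def2-SVP in the gas phase, 4.9 kcal/mol, and that of partner B, 5.8 kcal/mol, are about the same. Against that price stands an electronic interaction energy of -18.1 kcal/mol between the two distorted partners at the transition state at B3LYP-D3(BJ)/def2-SVP in the gas phase. The step as a whole has a reaction energy that comes to -79.5 kcal/mol between the separate, relaxed molecules of the two sides, in electronic energy at ωB97M-V/def2-TZVP//B3LYP-D3(BJ)/def2-SVP in the gas phase. What remains is the height of the saddle point itself. The climb comes out as a barrier that comes to 4.1 kcal/mol above the complex of the two partners, in electronic energy at ωB97M-V/def2-TZVP//B3LYP-D3(BJ)/def2-SVP in the gas phase. The other reference gives a barrier that comes to -3.9 kcal/mol above the separated molecules, in electronic energy at ωB97M-V/def2-TZVP//B3LYP-D3(BJ)/def2-SVP in the gas phase. The blind forecast of 13.0 kcal/mol for the barrier in electronic energy above the separated molecules at ωB97M-V/def2-TZVP//B3LYP-D3(BJ)/def2-SVP in the gas phase came out 16.9 kcal/mol too high. The separated molecules first bind to a complex that lies 8.0 kcal/mol below them; the saddle point lies above that complex and below the separated molecules: hence the minus sign.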